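`[cH:3]1[cH:8][n:5][n:9][cH:2][n:11]1.O=[N+]([O-])/[CH:6]=[CH:4]/C1CC1>>O=[N+]([O-])[C@@H:6]1[C@H:2]2[N:9]=[N:5][C@H:8]([CH:3]=[N:11]2)[C@H:4]1C1CC1`

`[cH:3]1[cH:8][n:5][n:9][cH:2][n:11]1.CC/[CH:4]=[CH:6]/[N+](=O)[O-]>>CC[C@@H:4]1[C@H:8]2[CH:3]=[N:11][C@H:2]([N:9]=[N:5]2)[C@H:6]1[N+](=O)[O-]`

The two reactions shown share their class: either one, taken from left to right as drawn, is a Diels-Alder reaction of an azine with an alkene or allene.

One change separates the two structures: the group on C4 is a cyclopropyl ring in the cyclopropyl member and an ethyl chain in the ethyl member. Left-hand side, for both members: two separate molecules. One is the six-membered triazine ring C3, C8, N5, N9, C2, N11. The other is an alkene with the double bond C4-C6, carrying a nitro group on C6 and the varied group on C4. Right-hand side, for both members: one bicyclic molecule. Two bonds form, C8-C4 and C2-C6. C8 and C2 are now joined by three bridges of two atoms each: N5-N9, C3-N11 and C4-C6. The double bond C4-C6 is gone: it drops to a single bond. In the new ring system N5-N9 and C3-N11 are drawn double, while C8-N5, N9-C2, C3-C8 and C2-N11 are drawn single. The varied group sits directly on C4, an atom whose bonds change, on both sides. On the left C4 is an alkene carbon; on the right it is a ring carbon bonded to C8 and C6.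

A difference of 1.0 kcal/mol or less is too close to call; above that, the lower reaction energy is the more negative or less positive one; the reaction energies compared come from the single level B3LYP-D3(BJ)/def2-SVP, for the gas phase; the four numbers rest on the structures optimised at B3LYP-D3(BJ)/def2-SVP, on which the harmonic frequencies are computed at the same level; both reaction energies are defined alike: the difference between the separate, relaxed molecules of the two sides, with the left-hand side subtracted; the conditions behind a free energy are an ideal gas at 1 atm for each molecule, and 298.15 K; a product that is one molecule has less free motion than the two reactants had, and only the free energy counts that loss of entropy.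

In electronic energy the reaction energy of the cyclopropyl member is -11.7 kcal/mol and that of the ethyl member -13.1 kcal/mol: a difference of 1.4 kcal/mol, and the ethyl member lies lower.

For the reaction energy in free energy the calculation returns 6.0 kcal/mol for the cyclopropyl member and 4.7 kcal/mol for the ethyl member; the two differ by 1.3 kcal/mol, with the ethyl member the lower.

The ethyl member's reaction energy less the cyclopropyl member's equals the energy of an exchange on paper, in which the ethyl member's reaction runs forwards and the cyclopropyl member's backwards.

From electronic energy to free energy, +17.7 kcal/mol is the shift of the cyclopropyl member's reaction energy and +17.8 kcal/mol that of the ethyl member's; with its sign, the difference is -1.4 kcal/mol before and -1.3 kcal/mol after the change, 0.1 kcal/mol apart.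

For this class the count runs over 319 pairs, which draw on 277 reactions: signs aside, the median is 18.9 kcal/mol for a reaction energy's shift and 0.6 kcal/mol for a difference's change, and 1.1 kcal/mol bounds the change in eight pairs out of ten; 233 pairs can be ranked in electronic energy, and in free energy the ranking is unchanged in 213, reversed in none and lost, as too close, in 20; this pair is one of the pairs counted for the class.

In the case of one more pair from this class, estimate the difference in free energy by the one in electronic energy; eight times out of ten the two lie within 1.1 kcal/mol; the lower member stays the lower in 213 of 233 pairs that can be ranked; single reaction energies are shifted at least twice as much, 18.9 kcal/mol against 0.6 kcal/mol in the median; the counts compare one setting with the other and give no verdict on the harmonic treatment.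

For this pair the rule is off by 0.1 kcal/mol, a miss within the 1.1 kcal/mol that covers eight pairs in ten; and the ethyl member keeps the lower reaction energy from electronic energy to free energy.

How often such an estimate holds was counted on some computed cases of the class; for further cases it may hold less often.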